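Q: What happens, bond by bond, in this step: `O=[N+]([O-])c1ccc([C:9]#[N+:5][N-:1][C:7](C(F)(F)F)=[CH2:2])cc1>>O=[N+]([O-])c1ccc([C:9]2=[N:5][N:1]=[C:7](C(F)(F)F)[CH2:2]2)cc1`?

A: Let us begin with the groups on the atoms that react. C9 is the end of the chain, and it carries a phenyl ring bearing a nitro group. C9 is triply bonded to N5, which has a formal plus charge, and N5 is bonded to N1, which has a formal minus charge. N1 is attached to C7. C7 carries the trifluoromethyl group and is double-bonded to C2, a methylene end with nothing on it but two hydrogens.

Now compare the two sides of the drawing. C9-C2 forms, and this closes a five-membered ring of C9, N5, N1, C7 and C2. C7-C2 drops to a single bond and N1-C7 rises to a double bond. C9-N5 is drawn triple on the left and double on the right. The formal charges on N5 and N1 are gone on the right.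

As drawn, from left to right, this step is a 1,5-electrocyclisation of an N-vinyl nitrile imine.

To follow the bonds we need a yardstick: the bond orders are of Wiberg's kind, in the IAO basis and the charges are IAO charges, at B3LYP-D3(BJ)/def2-SVP. Do these changes run as one movement along the path, or in separate stretches? Along the path the bonds change in one stage. The saddle point between the two ends has a single imaginary frequency of 456i cm-1.

How far apart are the two carbons at that point? The optimised structure holds C9-C2 at 2.38 Å at the transition state, against C9-C2 at 1.50 Å at the product end of the path. How much of the new bond exists there? The new link carries a C9-C2 bond order of 0.34 at the transition state, and C9-C2 has covered 28% of the way to its product bond order.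

What about the bonds along the chain? Around C7 stand a C7-C2 bond order of 1.53 and an N1-C7 bond order of 1.33. Around N5 stand a C9-N5 bond order of 1.98 and an N1-N5 bond order of 1.36. Where does that place the structure between reactant and product? This is an early transition state.

Does charge move onto either carbon as the two meet? The chain starts with C9 with a charge of 0.07 e at the reactant end of the path and C2 with a charge of -0.34 e. The saddle point has C9 with a charge of 0.07 e at the transition state and C2 with a charge of -0.36 e.

Now the energy. The level is ωB97M-V/def2-TZVP//B3LYP-D3(BJ)/def2-SVP in the gas phase, the energies are given in free energy (harmonic, 1 atm) and a barrier is counted from the minimum at the reactant end of the path, unless something else is named. How high is the pass? The calculation gives a barrier that comes to 16.1 kcal/mol above the minimum at the reactant end of the path, in free energy (harmonic, 1 atm) at ωB97M-V/def2-TZVP//B3LYP-D3(BJ)/def2-SVP in the gas phase. And where does the step end? For the closed ring, the computed value is a reaction energy of -45.5 kcal/mol between the minima at the two ends of the path, in free energy (harmonic, 1 atm) at ωB97M-V/def2-TZVP//B3LYP-D3(BJ)/def2-SVP in the gas phase.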